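The question asks what changes in the step `Clc1ccccc1C(c1ccccc1Cl)[S@H+:3][SiH2-:4]>>Clc1ccccc1C(c1ccccc1Cl)[S:3][SiH3:4]`, what its barrier is at two levels of theory, and what allowance a next step of its class needs. Answer: the bond to be made is Si4-H3 and the bond to be broken is S3-H3. As drawn, from left to right, this step is a shift of a hydrogen from sulfur to silicon in the Lewis adduct of a silylene with a single thiol molecule, the second half of the insertion into the S-H bond, computed in the gas phase.

The reactant is a single molecule with two opposite formal charges on neighbouring atoms. S3 carries the positive charge and has three bonds: to Si4, to H3 and to the central carbon that joins the two rings. Si4 carries the negative charge and holds two hydrogens besides its bond to S3. The central carbon bears one hydrogen and the two benzene rings. Each ring has a chlorine on the ring carbon next to the point of attachment, which places both chlorines ortho to the central carbon. S3 is drawn as a stereocentre in the reactant. H3 passes between S3 and Si4, two atoms that are directly bonded, and no second molecule stands on either side of the arrow. New in the product is the Si4-H3 bond: Si4 now bears three hydrogens and S3, S3 bears two bonds, to Si4 and to the central carbon, and neither atom has a formal charge.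

On geometries from B3LYP-D3(BJ)/def2-SVP throughout: electronic energies in the gas phase, with barriers from the reactant at its lowest located minimum. 16.7 kcal/mol at M06-2X/def2-TZVP, 17.7 kcal/mol at ωB97M-V/def2-TZVP: this step's barrier moves by +1.0 kcal/mol between the two. That move has a median of +1.0 kcal/mol in its class (141 steps computed alike) and runs from +0.7 kcal/mol to +1.3 kcal/mol in eight of ten: this step lies inside that span. The barrier at ωB97M-V/def2-TZVP of a next step computed alike is estimated by its barrier at M06-2X/def2-TZVP with the class's median added, give or take 0.3 kcal/mol: eight of ten or more of the counted steps lay inside. If nothing is added, this step's barrier at M06-2X/def2-TZVP is 1.0 kcal/mol off the one at ωB97M-V/def2-TZVP; the median puts the sum at 17.7 kcal/mol, a distance of 0.0 kcal/mol: within the allowance. The 141 steps counted include this step.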